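The first thought on seeing these two molecules goes to what the arrow joins: `O=[N+]([O-])c1cccc([N:6]=[N+:3]=[N-:5])c1.CC(=O)[C:7]#[CH:2]>>CC(=O)[c:7]1[n:6](-c2cccc([N+](=O)[O-])c2)[n:3][n:5][cH:2]1`. As drawn, from left to right, this step is a 1,3-dipolar cycloaddition of an azide to an alkyne. Partner A is `[N-:5]=[N+:3]=[N:6]c1cccc([N+](=O)[O-])c1`, which bears N3, N5 and N6, and partner B is `[CH:2]#[C:7]C(C)=O`, which bears C2 and C7.

The aryl ring of partner A carries a nitro group, and the triple bond of partner B carries an acetyl group on C7. Two new bonds form, N6-C7 and N5-C2. The product holds a five-membered ring. In that ring C7, with its acetyl group, is bonded to N6, which carries the aryl ring.

The forecaster reasoned that both bonds would close in a single transition state. It reasoned that the acetyl group would make C2 the electrophilic end of the triple bond. The forecaster mistook N5 for the more nucleophilic end, which in an azide is the substituted nitrogen, here N6. The nitro group was expected to drain density from N6. The forecaster expected the pairing of N5 with C2 to lead, and it expected N6-C7 to trail because it had mistaken N6 for the less nucleophilic nitrogen. On that reasoning N5-C2 would be clearly the shorter of the two contacts at the transition state. The forecaster argued that the azide would have to bend and the alkyne would have to distort before bonding paid off. It reasoned that the acetyl group should ease the climb and the nitro group should add slightly to it, and that counting from the complex would add a little. It guessed a figure for the barrier and one for each forming bond. The forecaster pictured a transition state best called central.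

I take the shape of the transition state before its price. The optimised saddle point has N6-C7 at 2.27 Å at the transition state. The forecast of 2.36 Å for N6-C7 proved 0.09 Å too long, which counts as a hit. The other new contact comes in with N5-C2 at 2.03 Å. The forecast of 2.12 Å for N5-C2 proved 0.09 Å too long, which counts as a hit. For scale, the finished ring has N6-C7 at 1.38 Å at the product end of the path and N5-C2 at 1.35 Å.

A structure with two contacts in play raises the question of how the atoms move through it. The path has a single stage, and the saddle point carries a single imaginary frequency of 422i cm-1. In that motion, of the stretching of the two forming bonds in the imaginary mode, N6-C7 makes up 29%. For the other contact, of the stretching of the two forming bonds in the imaginary mode, N5-C2 makes up 71%.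

Distances give positions of atoms, and the electrons come next. By bond order is meant the Wiberg bond order in the IAO basis, by charge the IAO charge, at B3LYP-D3(BJ)/def2-SVP. On that count the saddle point shows an N6-C7 bond order of 0.23 at the transition state and an N5-C2 bond order of 0.38. Inside the two partners it shows an N3-N5 bond order of 2.10 and a C7-C2 bond order of 2.47. Measured by bond order, N6-C7 has covered 19% of the way to its product bond order. Measured the same way, N5-C2 has covered 28% of the way to its product bond order. On average the two forming bonds stand at 23% of their change in bond order. The blind forecast that the transition state would be central does not hold: the transition state is early.

The atoms at the two new contacts can also be read by their charges, each atom at two points of the path. The nitrogen bearing the aryl ring has -0.26 e on N6 at the reactant end of the path and -0.18 e on N6 at the transition state. The end nitrogen of the azide has -0.16 e on N5 at the reactant end of the path and -0.12 e on N5 at the transition state. The acetyl-bearing carbon has -0.07 e on C7 at the reactant end of the path and -0.05 e on C7 at the transition state. The terminal alkyne carbon has -0.17 e on C2 at the reactant end of the path and -0.18 e on C2 at the transition state.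

Now comes the price of reaching that structure, and the whole energy account of the step. Unless the sentence names something else, read every energy as electronic energy at ωB97M-V/def2-TZVP on geometries from B3LYP-D3(BJ)/def2-SVP in the gas phase and every barrier as measured from the complex of the two partners. Between the two ends of the path the calculation places a -66.7 kcal/mol reaction energy between the minima at the two ends of the path, in electronic energy at ωB97M-V/def2-TZVP//B3LYP-D3(BJ)/def2-SVP in the gas phase. Bending each molecule into its saddle-point shape is the opening cost on the way up. Partner A takes 19.9 kcal/mol of electronic energy to distort partner A into its transition-state shape at B3LYP-D3(BJ)/def2-SVP in the gas phase. Partner B takes 7.2 kcal/mol of electronic energy to distort partner B into its transition-state shape at B3LYP-D3(BJ)/def2-SVP in the gas phase. Once the two bent molecules feel each other, the calculation has an electronic interaction energy of -16.5 kcal/mol between the two distorted partners at the transition state at B3LYP-D3(BJ)/def2-SVP in the gas phase. The 19.9 kcal/mol of electronic energy to distort partner A, the 7.2 kcal/mol of electronic energy to distort partner B and the electronic interaction energy of -16.5 kcal/mol between them add up to the barrier of 10.6 kcal/mol in electronic energy above the separated molecules at B3LYP-D3(BJ)/def2-SVP in the gas phase. For the step as a whole, the calculation arrives at a 23.3 kcal/mol barrier above the complex of the two partners, in electronic energy at ωB97M-V/def2-TZVP//B3LYP-D3(BJ)/def2-SVP in the gas phase. The blind forecast of 20.0 kcal/mol for the barrier in electronic energy above the complex of the two partners at ωB97M-V/def2-TZVP//B3LYP-D3(BJ)/def2-SVP in the gas phase proved 3.3 kcal/mol too low.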